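The diazo partner `[CH2:4]=[N+:8]=[N-:5]` is a chain of three atoms: C4 carries two hydrogens and no other group, N8 in the middle bears the formal positive charge, and N5 at the end bears the formal negative charge. The partner `CC[C:7](C)=[S:2]` has its reacting atoms in the thiocarbonyl group: C7 carries a methyl group and an ethyl group, and S2 is bonded to C7 alone. The step as drawn is `[CH2:4]=[N+:8]=[N-:5].CC[C:7](C)=[S:2]>>CC[C@@:7]1(C)[N:5]=[N:8][CH2:4][S:2]1`. The step drawn here, read from left to right, is a 1,3-dipolar cycloaddition of a diazo compound to a thiocarbonyl group. C4-S2 and N5-C7 are the two bonds that form. C4-N8 drops to a single bond, and S2-C7 drops to a single bond. The product is a ring of five atoms, running C7, N5, N8, C4, S2.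

How high is the barrier of this step? Is there one number for it, and how far does that number move when the kind of energy, the level or the medium changes? Where does the step end?

The level is ωB97M-V/def2-TZVP//B3LYP-D3(BJ)/def2-SVP in the gas phase and the energies are given in electronic energy, unless something else is named; a barrier is counted from the separated molecules. On that footing the saddle point shows a barrier in electronic energy above the separated molecules at ωB97M-V/def2-TZVP//B3LYP-D3(BJ)/def2-SVP in the gas phase that comes to 6.2 kcal/mol. Zero-point energy is the first term to enter, and the calculation then has a barrier in electronic energy with zero-point energy above the separated molecules at ωB97M-V/def2-TZVP//B3LYP-D3(BJ)/def2-SVP in the gas phase that comes to 8.2 kcal/mol. The next kind of energy brings a barrier in enthalpy above the separated molecules at ωB97M-V/def2-TZVP//B3LYP-D3(BJ)/def2-SVP in the gas phase that comes to 7.2 kcal/mol.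

The free energy of activation is the free-energy difference between the saddle point and the separated molecules, at a stated temperature and standard state. For this saddle point the calculation has a barrier in free energy (harmonic, 1 atm) above the separated molecules at ωB97M-V/def2-TZVP//B3LYP-D3(BJ)/def2-SVP in the gas phase that comes to 20.6 kcal/mol. A separate treatment of the low modes brings a barrier in free energy (low modes after Grimme, 1 atm) above the separated molecules at ωB97M-V/def2-TZVP//B3LYP-D3(BJ)/def2-SVP in the gas phase that comes to 20.4 kcal/mol. The choice of standard state comes next, with a barrier in free energy (harmonic, 1 M) above the separated molecules at ωB97M-V/def2-TZVP//B3LYP-D3(BJ)/def2-SVP in the gas phase that comes to 18.7 kcal/mol. Both choices in place, the step shows a barrier in free energy (low modes after Grimme, 1 M) above the separated molecules at ωB97M-V/def2-TZVP//B3LYP-D3(BJ)/def2-SVP in the gas phase that comes to 18.5 kcal/mol.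

The geometries now stay fixed and the electronic method is the thing that changes. The barrier in electronic energy above the separated molecules in the gas phase, always with the saddle point and the minima on both sides as optimised at B3LYP-D3(BJ)/def2-SVP, comes to 2.7 kcal/mol at B3LYP-D3(BJ)/def2-SVP, 8.6 kcal/mol at B3LYP/6-31G(d), 3.6 kcal/mol at PBE0-D3(BJ)/def2-TZVP, 6.2 kcal/mol at ωB97X-D/def2-SVP and 6.2 kcal/mol at ωB97M-V/def2-TZVP. Set against the level of the geometries, in electronic energy in the gas phase, the change from B3LYP-D3(BJ)/def2-SVP to B3LYP/6-31G(d)//B3LYP-D3(BJ)/def2-SVP raises the barrier, counted from the separated molecules, by 5.9 kcal/mol. Likewise, in electronic energy in the gas phase, the change from B3LYP-D3(BJ)/def2-SVP to ωB97X-D/def2-SVP//B3LYP-D3(BJ)/def2-SVP raises the barrier, counted from the separated molecules, by 3.5 kcal/mol. In the remaining comparison, in electronic energy in the gas phase, the change from B3LYP-D3(BJ)/def2-SVP to PBE0-D3(BJ)/def2-TZVP//B3LYP-D3(BJ)/def2-SVP moves the barrier, counted from the separated molecules, by 0.9 kcal/mol, which counts as about the same.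

Two solvents, each in two continuum models, remain. Going from the gas phase to a conductor-like polarizable continuum model of acetonitrile at B3LYP-D3(BJ)/def2-SVP, in electronic energy, moves the barrier, counted from the separated molecules, by 0.8 kcal/mol, which counts as about the same. In the same way, going from the gas phase to the SMD (solvation model based on density) continuum model of acetonitrile at B3LYP-D3(BJ)/def2-SVP, in electronic energy, moves the barrier, counted from the separated molecules, by 0.1 kcal/mol, which counts as about the same. Going from the gas phase to a conductor-like polarizable continuum model of toluene at B3LYP-D3(BJ)/def2-SVP, in electronic energy, moves the barrier, counted from the separated molecules, by 0.4 kcal/mol, which counts as about the same. Likewise, going from the gas phase to the SMD (solvation model based on density) continuum model of toluene at B3LYP-D3(BJ)/def2-SVP, in electronic energy, moves the barrier, counted from the separated molecules, by 0.3 kcal/mol, which counts as about the same.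

The remaining question is where the step leads. The path has a -25.4 kcal/mol reaction energy in electronic energy between the minima at the two ends of the path at B3LYP-D3(BJ)/def2-SVP in the gas phase. The ring closure shows a -32.3 kcal/mol reaction energy in electronic energy between the minima at the two ends of the path at ωB97M-V/def2-TZVP//B3LYP-D3(BJ)/def2-SVP in the gas phase.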